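Start with what sits on the reacting atoms. In the azide `N#CC[N:7]=[N+:6]=[N-:8]`, N7 carries a methylene group that bears a cyano group, N6 is the central nitrogen with the formal positive charge, and N8 is the free end with the formal negative charge. In the alkene `[CH2:1]=[CH:9]C(OC)OC`, C1 is an unsubstituted methylene end, and C9 is joined to the carbon that holds two methoxy groups. Two bonds form, N7-C1 and N8-C9, and the product `COC(OC)[C@H:9]1[CH2:1][N:7](CC#N)[N:6]=[N:8]1` is drawn as a five-membered ring in which C1-C9 and N6-N7 each drop to a single bond.

The forecaster reasoned that the cyanomethyl group makes the azide a somewhat keener partner, while it thought that the acetal group leaves the alkene without real activation either way. It reasoned that the azide would have to bend and both alkene carbons would have to pyramidalise on the way up, so it expected a sluggish addition. For the energy of reaction the forecaster argued that two sigma bonds replace two pi bonds and that a stable ring should result, so a clear release of energy was expected.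

A word on conventions before any energy: what follows is electronic energy at ωB97M-V/def2-TZVP on geometries from B3LYP-D3(BJ)/def2-SVP in the gas phase wherever nothing else is named, with each barrier counted from the separated molecules. For this saddle point the calculation gives a barrier in electronic energy above the separated molecules at ωB97M-V/def2-TZVP//B3LYP-D3(BJ)/def2-SVP in the gas phase that comes to 15.5 kcal/mol. On the height of the climb, the blind forecast of 20.0 kcal/mol for the barrier in electronic energy above the separated molecules at ωB97M-V/def2-TZVP//B3LYP-D3(BJ)/def2-SVP in the gas phase lies 4.5 kcal/mol over the calculated value. The product side comes with a reaction energy of -35.9 kcal/mol in electronic energy between the separate, relaxed molecules of the two sides at ωB97M-V/def2-TZVP//B3LYP-D3(BJ)/def2-SVP in the gas phase. The blind forecast of -26.0 kcal/mol for the reaction energy in electronic energy between the separate, relaxed molecules of the two sides at ωB97M-V/def2-TZVP//B3LYP-D3(BJ)/def2-SVP in the gas phase lies 9.9 kcal/mol over the calculated value.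

The same saddle point can be quoted in other kinds of energy. As the nearest correction, going from electronic energy to electronic energy with zero-point energy at B3LYP-D3(BJ)/def2-SVP in the gas phase raises the barrier, counted from the separated molecules, by 1.3 kcal/mol. One step on, going from electronic energy to enthalpy at B3LYP-D3(BJ)/def2-SVP in the gas phase moves the barrier, counted from the separated molecules, by 0.7 kcal/mol, which counts as about the same. The free energy of activation is the free energy of the saddle point minus that of the starting molecules, with the thermal and entropy terms of both counted in at a stated temperature and standard state. For this pair, going from electronic energy to free energy (harmonic, 1 atm) at B3LYP-D3(BJ)/def2-SVP in the gas phase raises the barrier, counted from the separated molecules, by 14.8 kcal/mol. With the low modes treated after Grimme one finds a barrier in free energy (low modes after Grimme, 1 atm) above the separated molecules at ωB97M-V/def2-TZVP//B3LYP-D3(BJ)/def2-SVP in the gas phase that comes to 30.9 kcal/mol. Changing the standard state leads to a barrier in free energy (low modes after Grimme, 1 M) above the separated molecules at ωB97M-V/def2-TZVP//B3LYP-D3(BJ)/def2-SVP in the gas phase that comes to 29.0 kcal/mol.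

What remains is the level of theory on fixed geometries: with the saddle point and the minima on both sides kept as optimised at B3LYP-D3(BJ)/def2-SVP, the barrier in electronic energy above the separated molecules in the gas phase comes to 8.8 kcal/mol at B3LYP-D3(BJ)/def2-SVP, 7.6 kcal/mol at B3LYP-D3(BJ)/6-31G(d), 13.5 kcal/mol at B3LYP-D3(BJ)/def2-TZVP, 14.5 kcal/mol at M06-2X/6-311+G(d,p) and 15.5 kcal/mol at ωB97M-V/def2-TZVP. Against the geometry's own level, in electronic energy in the gas phase, the change from B3LYP-D3(BJ)/def2-SVP to B3LYP-D3(BJ)/6-31G(d)//B3LYP-D3(BJ)/def2-SVP lowers the barrier, counted from the separated molecules, by 1.1 kcal/mol. With the bigger basis set, in electronic energy in the gas phase, the change from B3LYP-D3(BJ)/def2-SVP to B3LYP-D3(BJ)/def2-TZVP//B3LYP-D3(BJ)/def2-SVP raises the barrier, counted from the separated molecules, by 4.8 kcal/mol. For the other functional, in electronic energy in the gas phase, the change from B3LYP-D3(BJ)/def2-SVP to M06-2X/6-311+G(d,p)//B3LYP-D3(BJ)/def2-SVP raises the barrier, counted from the separated molecules, by 5.7 kcal/mol.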